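Bonds to sort out in `c1coc(-c2cc[c:7]([N:6]=[N+:5]=[N-:4])[n:3]c2)n1>>c1coc(-c2cc[c:7]3[n:6][n:5][n:4][n:3]3c2)n1`: N3-N4, C7-N6 and N5-N4. The step drawn here, read from left to right, is an azide-tetrazole ring closure.

Start with the reactant. It's a pyridine: a six-membered ring with one ring nitrogen, N3. C7 is the ring carbon directly bonded to N3, and it carries the azide group, a chain of three nitrogens with N6 on C7, then N5, then N4 at the free end. As drawn, the chain has formal charges, plus on N5 and minus on N4. C7-N6 is drawn single, and N5-N4 is drawn double. Para to C7 on the pyridine ring sits the other substituent, an oxazole ring joined through its carbon between oxygen and nitrogen. The oxazole is the same on both sides of the arrow.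

N3-N4 forms: N4, the free end of the chain, bonds to the ring nitrogen N3. That is the one new bond in the drawing. No bond breaks and no atom leaves, and reactant and product are isomers. C7-N6 gains double-bond character.

The product has a new five-membered tetrazole ring made of C7, N6, N5, N4 and N3, fused to the pyridine-derived ring along the edge shared by C7 and N3. N3 now bears three ring bonds, N4 is bonded to both N3 and N5, and the formal charges of the azide are gone.

Geometries from B3LYP-D3(BJ)/def2-SVP; on them electronic energies in the gas phase, barriers from the reactant at its lowest located minimum. -0.6 kcal/mol: by so much this step's barrier moves from B3LYP-D3(BJ)/def2-SVP, 20.8 kcal/mol, to ωB97M-V/def2-TZVP, 20.2 kcal/mol. Its class, 355 steps computed alike, has a median of -0.4 kcal/mol for that change, with eight of ten from -1.0 kcal/mol to +0.8 kcal/mol: this step lies inside that span. Between B3LYP-D3(BJ)/def2-SVP and ωB97M-V/def2-TZVP the class's median move is small, -0.4 kcal/mol: on a next step of this class computed alike it is the allowance that counts: 1.2 kcal/mol around the barrier at B3LYP-D3(BJ)/def2-SVP with the median added, as in eight of ten or more of these steps. For this step too the sum came within the allowance: 20.4 kcal/mol, 0.2 kcal/mol from its barrier at ωB97M-V/def2-TZVP.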